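The bonds to be made and broken are read from the drawn reaction, `CC(=O)[N-:3][N+:4](C)=[CH2:7].C1CC1[CH:2]=[CH2:6]>>CC(=O)[N:3]1[N:4](C)[CH2:7][CH2:6][C@@H:2]1C1CC1`. As drawn, from left to right, this step is a 1,3-dipolar cycloaddition of an azomethine imine to an alkene. Two bonds form, C7-C6 and N3-C2, and no bond breaks. The dipole `[CH2:7]=[N+:4](C)[N-:3]C(C)=O` is a chain of three atoms, N3, N4 and C7. N3 bears the formal negative charge and an acetyl group; N4 bears the formal positive charge and a methyl group; C7 is a methylene end, doubly bonded to N4. The alkene `[CH2:6]=[CH:2]C1CC1` carries a cyclopropyl group and one hydrogen on C2, and C6 is its methylene end. C7-N4 drops to a single bond, and C6-C2 drops to a single bond. In the product `CC(=O)[N:3]1[C@@H:2](C2CC2)[CH2:6][CH2:7][N:4]1C`, the atoms N3, N4, C7, C6 and C2 make up a five-membered ring, and both formal charges are gone. C2 is a stereocentre there, bonded to N3, C6, the cyclopropyl group and a hydrogen. The transition state has the exo shape, with the cyclopropyl group as the reference group. Every barrier is taken from the separated molecules; all barriers rest on electronic energies from B3LYP-D3(BJ)/def2-SVP; a solvent model enters by single points alone, on the geometries optimised in the gas phase. For this step a barrier of 4.7 kcal/mol in the gas phase stands beside one of 5.5 kcal/mol in a conductor-like polarizable continuum model of toluene: the change of medium shifts the barrier by +0.8 kcal/mol. Looking at all 222 counted steps of this class, the shifts centre on a median of +1.6 kcal/mol, with eight of ten inside +0.8 kcal/mol to +2.6 kcal/mol; this step belongs to those counted and lies at the lower edge of that span. As for a further step of this class, the barrier in the gas phase plus 1.6 kcal/mol serves as the estimate of the one in the conductor-like model of toluene, plus or minus 1.0 kcal/mol, the farthest that the span runs from its median; the margin tells how well the one medium's barrier can stand in for the other's, nothing on the continuum model's accuracy; more than half of the median shift is margin here (1.0 kcal/mol of 1.6 kcal/mol): the direction carries to a further step, the size much less so. On the present step 4.7 kcal/mol plus 1.6 kcal/mol comes out at 6.3 kcal/mol, and the calculation in the conductor-like model of toluene has 5.5 kcal/mol, and that leaves 0.8 kcal/mol, inside the margin; with nothing added the gap would be the same, 0.8 kcal/mol.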